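Take the bonds that have to be made and broken in `O=[N+]([O-])c1cccc([C@H:5]2[CH:8]=[CH:1][CH2:6][CH:7]=[CH:3]2)c1>>O=[N+]([O-])c1cccc(-[c:5]2[cH:8][cH:1][cH:6][cH:7][cH:3]2)c1.[H][H]`: H5-H6 forms, and H5-C5 and C6-H6 break. The step drawn here, read from left to right, is a loss of dihydrogen from a cyclohexa-1,4-diene to an arene.

What are you looking at on the left? The reactant is `O=[N+]([O-])c1cccc([CH:5]2[CH:8]=[CH:1][CH2:6][CH:7]=[CH:3]2)c1`, and its core is a six-membered carbon ring that runs C5, C8, C1, C6, C7, C3 and back to C5. Two atoms lie between C5 and C6 on each side of that ring. What sits on C5? It carries H5 and a phenyl ring, and that phenyl ring bears a nitro group meta to the link. And on C6? This is a methylene carbon, with H6 and one further hydrogen.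

Now read the right-hand side. What does the ring become? In `O=[N+]([O-])c1cccc(-[c:5]2[cH:8][cH:1][cH:6][cH:7][cH:3]2)c1` it is a benzene ring: C5 carries the nitrophenyl ring and no hydrogen, and C6 carries one hydrogen. You can see the ring bonds change as well. C5-C8, C5-C3, C1-C6 and C6-C7 are drawn single in the reactant and gain double-bond character in the arene. C8-C1 and C7-C3 are drawn double on the left and are ring bonds of the arene on the right. H5 and H6 leave the ring as `[H][H]`, a molecule of dihydrogen.

No structure was relaxed in a solvent model: each such model acts on the gas-phase geometries as they are; the barriers told here are electronic energies, all at B3LYP-D3(BJ)/def2-SVP; as its zero a barrier has the reactant at its lowest located minimum. In a conductor-like polarizable continuum model of acetonitrile this step's barrier is 45.2 kcal/mol; in the SMD (solvation model based on density) continuum model of acetonitrile it is 45.4 kcal/mol: the change of model shifts the barrier by +0.2 kcal/mol. Among the steps counted for the class, 117 in all, the shifts centre on a median of +0.3 kcal/mol, with eight of ten inside +0.2 kcal/mol to +0.3 kcal/mol; this step is one of the counted; it lies at the lower edge of that span. As for a further step of this class, the class's rule gives that step's barrier in the SMD model of acetonitrile as the one in the conductor-like model of acetonitrile plus 0.3 kcal/mol, the margin being 0.1 kcal/mol (so far does the span reach from its median); what the margin covers is the shift's spread among the counted steps, not a model's error. Carried out on this step, the rule gives 45.2 kcal/mol plus 0.3 kcal/mol, that is 45.5 kcal/mol, beside 45.4 kcal/mol computed in the SMD model of acetonitrile, a distance of 0.1 kcal/mol, inside the margin; the barrier in the conductor-like model of acetonitrile, left as it is, lies 0.2 kcal/mol from the value computed in the SMD model of acetonitrile.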